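The question is which numbers can stand for "the barrier" of the step below, and where that step leads.

The reaction as drawn is `COc1ccc(/[N:6]=[CH:1]/[N-:5][N+:9]#[C:4]C)cc1>>COc1ccc(-[n:6]2[c:4](C)[n:9][n:5][cH:1]2)cc1`. The open chain runs from N6 through C1, N5 and N9 to C4. N6 carries the para-methoxyphenyl group and a double bond to C1, which bears a single hydrogen. C4, at the other end of the chain, carries the methyl group and a triple bond to N9. N9 bears the formal positive charge and its neighbour N5 the formal negative charge. One bond forms, C4-N6. N5-C1 rises to a double bond, C1-N6 drops to a single bond and C4-N9 drops to a double bond. The product as drawn holds a five-membered ring of three nitrogens and two carbons, with the aryl group on one ring nitrogen and the methyl group on a ring carbon.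

The step drawn here, read from left to right, is a ring closure of an N-imidoyl nitrile imine to a 4H-1,2,4-triazole.

How high is the saddle point on the way to that ring? Does each kind of energy give it a figure of its own? What does the standard state do to a free energy?

What follows is electronic energy at ωB97M-V/def2-TZVP on geometries from B3LYP-D3(BJ)/def2-SVP in the gas phase wherever nothing else is named, with each barrier counted from the minimum at the reactant end of the path. Bare electronic energy is the starting kind, and here the step has a 4.5 kcal/mol barrier in electronic energy above the minimum at the reactant end of the path at ωB97M-V/def2-TZVP//B3LYP-D3(BJ)/def2-SVP in the gas phase.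

The same saddle point now passes through each further kind of energy in turn. Zero-point energy comes in next, and the step then shows a 3.9 kcal/mol barrier in electronic energy with zero-point energy above the minimum at the reactant end of the path at ωB97M-V/def2-TZVP//B3LYP-D3(BJ)/def2-SVP in the gas phase. Going from electronic energy to electronic energy with zero-point energy at B3LYP-D3(BJ)/def2-SVP in the gas phase moves the barrier, counted from the minimum at the reactant end of the path, by 0.6 kcal/mol, which counts as about the same.

Enthalpy is the following kind, and for it the step has a 3.4 kcal/mol barrier in enthalpy above the minimum at the reactant end of the path at ωB97M-V/def2-TZVP//B3LYP-D3(BJ)/def2-SVP in the gas phase. Going from electronic energy to enthalpy at B3LYP-D3(BJ)/def2-SVP in the gas phase lowers the barrier, counted from the minimum at the reactant end of the path, by 1.1 kcal/mol.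

Free energy comes after that, and the step shows a 4.6 kcal/mol barrier in free energy (harmonic, 1 atm) above the minimum at the reactant end of the path at ωB97M-V/def2-TZVP//B3LYP-D3(BJ)/def2-SVP in the gas phase. Going from electronic energy to free energy (harmonic, 1 atm) at B3LYP-D3(BJ)/def2-SVP in the gas phase moves the barrier, counted from the minimum at the reactant end of the path, by 0.1 kcal/mol, which counts as about the same.

The treatment of the low modes is the next choice. With that treatment the step has a 4.4 kcal/mol barrier in free energy (low modes after Grimme, 1 atm) above the minimum at the reactant end of the path at ωB97M-V/def2-TZVP//B3LYP-D3(BJ)/def2-SVP in the gas phase. Going from electronic energy to free energy (low modes after Grimme, 1 atm) at B3LYP-D3(BJ)/def2-SVP in the gas phase moves the barrier, counted from the minimum at the reactant end of the path, by 0.1 kcal/mol, which counts as about the same.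

The standard state of a free energy for dissolved species is the fixed reference concentration at which each species is counted. On that footing the harmonic treatment gives a 4.6 kcal/mol barrier in free energy (harmonic, 1 M) above the minimum at the reactant end of the path at ωB97M-V/def2-TZVP//B3LYP-D3(BJ)/def2-SVP in the gas phase. The treatment of the low modes after Grimme gives a 4.4 kcal/mol barrier in free energy (low modes after Grimme, 1 M) above the minimum at the reactant end of the path at ωB97M-V/def2-TZVP//B3LYP-D3(BJ)/def2-SVP in the gas phase.

Where does the step lead?

The step shows a reaction energy of -50.7 kcal/mol in electronic energy between the minima at the two ends of the path at B3LYP-D3(BJ)/def2-SVP in the gas phase. The path has a reaction energy of -58.8 kcal/mol in electronic energy between the minima at the two ends of the path at ωB97M-V/def2-TZVP//B3LYP-D3(BJ)/def2-SVP in the gas phase.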